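The bonds to make in `Cl[C:1]#[N+:7][O-:3].O=C1CCC[C:6](Cl)=[CH:8]1>>O=C1CCC[C@:6]2(Cl)[C:1](Cl)=[N:7][O:3][C@H:8]12` are C1-C6 and O3-C8, and no bond has to be broken outright. What remains is bond order changing inside each partner.

Take the small partner, `[O-:3][N+:7]#[C:1]Cl`, as drawn: a chlorine on C1, a triple bond from C1 to N7, a formal plus on N7 and a formal minus on O3. It is a nitrile oxide, and a synthetic chemist reads it as a three-atom unit whose two ends, C1 and O3, are the places where the new bonds go.

The other partner, `O=C1[CH:8]=[C:6](Cl)CCC1`, is a six-membered ring ketone. Its double bond runs from C8, which carries one hydrogen and is bonded to the carbonyl carbon, to C6, which carries a chlorine. The other three ring positions are methylene groups, and they link C6 back to the carbonyl carbon.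

So the job is to lay the two ends of the unit across C6 and C8. The drawing allows two ways of doing that, and the product `O=C1CCC[C@:6]2(Cl)[C:1](Cl)=[N:7][O:3][C@H:8]12` has C1 on the chlorine-bearing C6 and O3 on C8. In that product C1-N7 drops to a double bond and C6-C8 drops to a single bond. Both chlorines stay where they were, the ketone is untouched, and the formal charges on N7 and O3 are gone.

A new five-membered ring of C1, N7, O3, C8 and C6 now shares C6 and C8 with the six-membered ring. C6 carries chlorine, C1, C8 and a ring methylene, while C8 carries hydrogen, O3, C6 and the carbonyl carbon, which makes both of them stereocentres.

At the saddle point the reacting atoms form a ring of five atoms.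

Each number in a solvent rests on single points at the gas-phase geometries, in electronic energy at B3LYP-D3(BJ)/def2-SVP, and is set against the gas phase; the barrier is counted from the complex of the two partners; up to 0.5 kcal/mol counts as about the same.

For closing this ring, the calculation gives a barrier of 15.0 kcal/mol in the gas phase.

In acetonitrile the conductor-like model lowers the barrier by 0.6 kcal/mol and SMD lowers it by 1.0 kcal/mol.

In toluene the conductor-like model lowers the barrier by 0.2 kcal/mol and SMD lowers it by 0.1 kcal/mol: both count as about the same as in the gas phase.

Between the two solvents in the conductor-like model the barrier differs by 0.4 kcal/mol, which counts as about the same.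

Charges are IAO charges.

The labelled atoms are C1, N7 and O3 of `[O-:3][N+:7]#[C:1]Cl` and C6 and C8 of `O=C1[CH:8]=[C:6](Cl)CCC1`; at them C1-C6 and O3-C8 form, C1-N7 drops to a double bond and C6-C8 drops to a single bond.

The labelled atoms bear 0.33 e less charge, whatever its sign, at the transition state than at the reactant end of the path.

Take 100 steps computed alike whose labelled atoms bear over 0.10 e less charge, signs aside, at the transition state: acetonitrile in the conductor-like model lowers the barrier in 31 of them, leaves it about the same in 36 and raises it in 33; this step is among the 31 with the lower barrier; in SMD acetonitrile lowers this step's barrier.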